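Partner A is `[CH2-:1][N+:2]#[C:9]c1ccc(F)cc1`, which bears C1, N2 and C9, and partner B is `[CH:7]#[C:6]C(F)(F)F`, which bears C6 and C7. In partner A the chain C1, N2, C9 is drawn with a formal negative charge on the methylene carbon C1 and a formal positive charge on N2, and C9 carries the fluorophenyl ring. In partner B the alkyne carbon C6 carries the trifluoromethyl group, while C7 carries only a hydrogen. The product `Fc1ccc([C:9]2=[N:2][CH2:1][CH:7]=[C:6]2C(F)(F)F)cc1` is drawn with a five-membered ring. To reach it, C9-C6 forms and C1-C7 forms, so the two substituted carbons become neighbours and the two carbons that bear hydrogen become neighbours as well. The triple bond C6-C7 drops to a double bond, and so does the triple bond N2-C9.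

Three questions arise from this drawing. How close have the partners come at the saddle point? Which of the two new bonds has come further there? Which partner hands electrons to the other?

On the matter of distance, the optimised structure indicates that C9-C6 at the transition state, 2.50 Å, and C1-C7, 2.53 Å, are about the same. At the other end of the reaction stand C9-C6 at 1.50 Å at the product end of the path and C1-C7 at 1.49 Å. For what comes next, bond orders are Wiberg bond orders in the IAO basis and charges are IAO charges, at B3LYP-D3(BJ)/def2-SVP. By this measure C1-C7 and C9-C6 are about equally far along at the transition state, and on average the two forming bonds stand at 16% of their change in bond order at the transition state. The alkyne bond is characterised by a bond order of 2.65 for C6-C7. As to its place between the two ends, the saddle point is early, and along the path the bonds change in one stage.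

The direction of electron flow can be asked of the frontier orbitals. Computed for the separate partners, the gap from the HOMO of partner B to the LUMO of partner A at B3LYP-D3(BJ)/def2-SVP, 7.3 eV, is larger than the gap from the HOMO of partner A to the LUMO of partner B at B3LYP-D3(BJ)/def2-SVP, 5.2 eV. The charges tell the same direction: partner A has given up 0.16 e of charge at the transition state.

What does it cost to bring each partner into the shape it has at the saddle point, and what is returned? For every energy, the level is ωB97M-V/def2-TZVP//B3LYP-D3(BJ)/def2-SVP in the gas phase and the energies are given in electronic energy with zero-point energy, unless something else is named; a barrier is counted from the complex of the two partners. In the calculation, the electronic distortion energy of partner A at B3LYP-D3(BJ)/def2-SVP in the gas phase, 6.7 kcal/mol, and that of partner B, 6.3 kcal/mol, are about the same. Against these costs stands an electronic interaction energy of -15.6 kcal/mol between the two distorted partners at the transition state at B3LYP-D3(BJ)/def2-SVP in the gas phase.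

How high is the climb, and where does the step end? The calculation finds a barrier in electronic energy with zero-point energy above the complex of the two partners at ωB97M-V/def2-TZVP//B3LYP-D3(BJ)/def2-SVP in the gas phase that comes to 4.8 kcal/mol. The ring closure ends with a reaction energy in electronic energy with zero-point energy between the minima at the two ends of the path at ωB97M-V/def2-TZVP//B3LYP-D3(BJ)/def2-SVP in the gas phase that comes to -92.9 kcal/mol.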